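`O=c1cc[cH:8][cH:2]o1`

Look at the ring in which the bonds change: at the saddle point the reacting atoms C8, H8 and C2 form a ring of three atoms. What happens inside it? Write the step out, `O=c1cc[cH:8][cH:2]o1>>[O-]C1=CC=[C+:8][CH2:2]O1`, and read it atom by atom. In the reactant `O=c1cc[cH:8][cH:2]o1` the hydrogen H8 sits on C8, and C2 is the neighbouring ring carbon, the one bonded to the ring oxygen. In the product `[O-]C1=CC=[C+:8][CH2:2]O1` the former H8 stands on C2. So C8-H8 breaks and C2-H8 forms, and the hydrogen has moved from one carbon to the one next to it. What is left on C8? As drawn, it has two neighbours in the six-membered ring and a positive formal charge, while the oxygen outside the ring carries the negative one. C2 now holds two hydrogens.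

You now have the step; next you need a convention for its energies. Here it is: unless something else is named, an energy here is an electronic energy at B3LYP-D3(BJ)/def2-SVP in the gas phase, and a barrier is counted from the minimum at the reactant end of the path. The saddle point and the minima on both sides of it were optimised at B3LYP-D3(BJ)/def2-SVP, and each other level is a single point on those geometries.

Two questions are open. How much does the barrier of this hydrogen shift move when you change the level? And in which direction does it move?

Take the shifts in turn, beginning with the level that shares its basis set with the geometry's own. The calculation gives this result: in electronic energy in the gas phase, the change from B3LYP-D3(BJ)/def2-SVP to B3LYP/def2-SVP//B3LYP-D3(BJ)/def2-SVP moves the barrier, counted from the minimum at the reactant end of the path, by 0.1 kcal/mol, which counts as about the same. Now go on to the other level. There the calculation finds that, in electronic energy in the gas phase, the change from B3LYP-D3(BJ)/def2-SVP to ωB97M-V/def2-TZVP//B3LYP-D3(BJ)/def2-SVP lowers the barrier, counted from the minimum at the reactant end of the path, by 4.5 kcal/mol.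

How high is the barrier itself at each of the three levels? According to the calculation, the barrier in electronic energy above the minimum at the reactant end of the path in the gas phase, always with the saddle point and the minima on both sides as optimised at B3LYP-D3(BJ)/def2-SVP, comes to 82.8 kcal/mol at B3LYP-D3(BJ)/def2-SVP, 82.7 kcal/mol at B3LYP/def2-SVP and 78.3 kcal/mol at ωB97M-V/def2-TZVP.

What about the energy of the product end against the reactant end? Keep the same order of levels. At the geometry's own level the calculation gives a reaction energy in electronic energy between the minima at the two ends of the path at B3LYP-D3(BJ)/def2-SVP in the gas phase that comes to 77.4 kcal/mol. The second level gives a reaction energy in electronic energy between the minima at the two ends of the path at B3LYP/def2-SVP//B3LYP-D3(BJ)/def2-SVP in the gas phase that comes to 77.3 kcal/mol. The third gives a reaction energy in electronic energy between the minima at the two ends of the path at ωB97M-V/def2-TZVP//B3LYP-D3(BJ)/def2-SVP in the gas phase that comes to 75.3 kcal/mol.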